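`C[C@@:9]1(c2ccc(F)cc2)[CH2:6][C:7](=O)[O:4]1`

C9 carries a methyl group and a fluorophenyl ring, with the fluorine on the ring position opposite the point of attachment. C9 is also bonded to the oxygen O4 and to the methylene carbon C6. C6 has two hydrogens, and its two carbon neighbours are C9 and C7. C7 is a carbonyl carbon: it holds a doubly bonded oxygen outside the ring and a single bond to O4. C7 and O4 are the carbon and the single-bonded oxygen of the ester group.

The starting material, `C[C@@]1(c2ccc(F)cc2)CC(=O)O1`, is a lactone with a four-membered ring of three carbons and one oxygen. With its labels the same molecule is `C[C@@:9]1(c2ccc(F)cc2)[CH2:6][C:7](=O)[O:4]1`. C9 bears four different groups and is a stereocentre as drawn.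

The whole change is `C[C@@:9]1(c2ccc(F)cc2)[CH2:6][C:7](=O)[O:4]1>>C[C:9](c1ccc(F)cc1)=[CH2:6].O=[C:7]=[O:4]`. Two ring bonds break, C6-C7 and C9-O4, and C6-C9 rises to a double bond and O4-C7 rises to a double bond. The ring comes apart into two molecules, and its four atoms are shared out two and two.

C7 and O4 leave as carbon dioxide, `O=[C:7]=[O:4]`, where C7 stands between its old carbonyl oxygen and O4. C6 and C9 end up in the other product, `[CH2:6]=[C:9](C)c1ccc(F)cc1`, an alkene. C6 is its methylene end and still has its two hydrogens. C9 is the inner alkene carbon, and the methyl group and the fluorophenyl ring both stay on it, with the fluorine in its original ring position. In this alkene C9 is a stereocentre no longer.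

For this reaction's class there is a card, counted over 30 reactions that we computed ourselves; as drawn, each is a loss of carbon dioxide from a beta-lactone ([2+2] cycloreversion to an alkene), and each has a path that joins its two ends; all of them start from a 4,4-disubstituted beta-lactone, and vary in the group on the ring carbon of the beta-lactone that bears the ring oxygen and a methyl group. At ωB97M-V/def2-TZVP//B3LYP-D3(BJ)/def2-SVP in the gas phase, all energies are electronic; a barrier counts from the minimum at the reactant end of the path. The card's median barrier is 38.9 kcal/mol, and eight of ten of its barriers lie between 36.6 kcal/mol and 41.0 kcal/mol. Tried on its own members, each left out in turn, the median of the others misses the calculated barrier by 1.5 kcal/mol on the mean; 70% of these estimates lie within two kcal/mol. This reaction's own estimate, made without it, is 38.9 kcal/mol. Calculated, the barrier is 36.6 kcal/mol. Among the card's barriers this one lies at the lower edge of the span that holds eight of ten. The estimate missed by 2.3 kcal/mol, too high; that is larger than the card's mean error of 1.5 kcal/mol. At the saddle point, for C6-C7 the card's middle eight tenths run from 1.69 Å to 1.76 Å, the card's estimate is 1.73 Å, the calculated length 1.69 Å; for C9-O4 the card's middle eight tenths run from 2.18 Å to 2.29 Å, the card's estimate is 2.23 Å, the calculated length 2.29 Å. As judged by how far its bonds have changed, the saddle point is central.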